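`C[S@:5](=[O:3])[C:9](C)(Cc1c(F)c(F)c(F)c(F)c1F)[CH3:2]`

Look for the bonds to be made and broken, H2-O3, H2-C2 and C9-S5, in the reaction as drawn: `C[S@:5](=[O:3])[C:9](C)(Cc1c(F)c(F)c(F)c(F)c1F)[CH3:2]>>C[S:5][OH:3].C[C:9](Cc1c(F)c(F)c(F)c(F)c1F)=[CH2:2]`. The step drawn here, read from left to right, is a sulfoxide syn elimination.

What is the starting molecule? Its sulfur, S5, is drawn with a defined configuration and carries three groups: a methyl group, O3 on a double bond, and the carbon C9. What sits on C9? It bears S5, a methyl group, the methyl carbon C2, and a methylene group that links it to a pentafluorophenyl ring. C2 holds three hydrogens, and H2 is one of them. Now trace the reacting atoms along the drawing: O3 is joined to S5, S5 to C9, C9 to C2, and C2 to H2. Which bond forms? H2-O3 forms, and it is the one new bond to hydrogen. Which bonds break? Two: H2-C2 breaks at the methyl carbon, and C9-S5 breaks between the sulfur and the carbon skeleton.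

And the products? There are two molecules. One is a sulfenic acid, in which S5 now bears the methyl group and O3 through single bonds, and O3 bears the former H2. The other is an alkene: C2-C9 rises to a double bond, C2 is a terminal methylene, and C9 bears a methyl group and the methylene group of the ring.

Both barriers start from the reactant at its lowest located minimum; B3LYP-D3(BJ)/def2-SVP, gas phase, is the level of geometries, harmonic frequencies and energies alike; in this class one molecule passes through the saddle point. The energy that vibrations keep at absolute zero, the zero-point energy, differs between starting point and saddle point: that difference is added to the electronic barrier. On this step a correction of -3.8 kcal/mol links the electronic barrier, 23.1 kcal/mol, to the barrier with zero-point energy, 19.3 kcal/mol. 127 steps of the class are counted: their median correction is -3.9 kcal/mol, and four of five run from -4.3 kcal/mol to -3.6 kcal/mol; this step's correction lies inside that range. The electronic barrier of a further step, lowered by 3.9 kcal/mol, estimates the barrier with zero-point energy; the margin, 0.4 kcal/mol, was enough for at least four in five counted steps. 23.1 kcal/mol less 3.9 kcal/mol leaves 19.2 kcal/mol; computed: 19.3 kcal/mol; the gap, 0.1 kcal/mol, lies inside the margin. This step's electronic barrier is better taken from ωB97M-V/def2-TZVP, which on the same geometries gives 35.4 kcal/mol.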